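Question: how high is the barrier for the ring closure between `[CH2:5]=[CH:6]/[CH:8]=[CH:7]/C(F)(F)F` and `[O:9]=[CH:2]C1CC1`, and what does that figure depend on?

Start from the structures as drawn. The diene chain runs C5, C6, C8, C7. C5 is a plain methylene end, and C7 carries the trifluoromethyl group. In the aldehyde, C2 bears the cyclopropyl ring and is doubly bonded to O9. In the product `FC(F)(F)[C@H:7]1[CH:8]=[CH:6][CH2:5][C@H:2](C2CC2)[O:9]1` the bond C5-C2 forms and the bond C7-O9 forms. C6-C8 rises to a double bond, while C5-C6, C8-C7 and C2-O9 each drop to a single bond. The reacting atoms form a ring of six atoms at the transition state, in the exo shape.

The forecaster reasoned that a carbonyl partner would want a diene rich in electrons. It reasoned that the trifluoromethyl group would drain the diene, so the pairing should be poorly matched. With no acid to help the aldehyde, the climb was expected to exceed that of an ordinary all-carbon cycloaddition. For the reaction energy, the forecaster argued that giving up a strong carbonyl pi bond should leave the release smaller than in the all-carbon case.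

One convention comes before any energy: barriers are counted from the separated molecules; unless something else is named they are given in electronic energy, in the gas phase, at ωB97M-V/def2-TZVP//B3LYP-D3(BJ)/def2-SVP. For this saddle point the calculation finds a barrier in electronic energy above the separated molecules at ωB97M-V/def2-TZVP//B3LYP-D3(BJ)/def2-SVP in the gas phase that comes to 31.5 kcal/mol. On the height, the blind forecast of 30.0 kcal/mol for the barrier in electronic energy above the separated molecules at ωB97M-V/def2-TZVP//B3LYP-D3(BJ)/def2-SVP in the gas phase was 1.5 kcal/mol too low, which counts as a hit. The product side lies at a -25.3 kcal/mol reaction energy in electronic energy between the separate, relaxed molecules of the two sides at ωB97M-V/def2-TZVP//B3LYP-D3(BJ)/def2-SVP in the gas phase. The blind forecast of -19.0 kcal/mol for the reaction energy in electronic energy between the separate, relaxed molecules of the two sides at ωB97M-V/def2-TZVP//B3LYP-D3(BJ)/def2-SVP in the gas phase was 6.3 kcal/mol too high.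

Now the same geometries at other levels: the barrier in electronic energy above the separated molecules in the gas phase, always with the saddle point and the minima on both sides as optimised at B3LYP-D3(BJ)/def2-SVP, comes to 26.6 kcal/mol at B3LYP-D3(BJ)/def2-SVP, 30.5 kcal/mol at B3LYP-D3(BJ)/def2-TZVP, 30.6 kcal/mol at M06-2X/6-311+G(d,p), 32.1 kcal/mol at ωB97X-D/6-311+G(d,p) and 31.5 kcal/mol at ωB97M-V/def2-TZVP.

Next the kind of energy is changed, one correction at a time. With vibrations at rest included, going from electronic energy to electronic energy with zero-point energy at B3LYP-D3(BJ)/def2-SVP in the gas phase raises the barrier, counted from the separated molecules, by 1.6 kcal/mol. For the thermal step, going from electronic energy to enthalpy at B3LYP-D3(BJ)/def2-SVP in the gas phase moves the barrier, counted from the separated molecules, by 0.7 kcal/mol, which counts as about the same.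

The free energy of activation is the difference in free energy between the saddle point and the starting molecules, with thermal and entropic terms included at a chosen temperature and standard state.

In the harmonic treatment the result is a barrier in free energy (harmonic, 1 atm) above the separated molecules at ωB97M-V/def2-TZVP//B3LYP-D3(BJ)/def2-SVP in the gas phase that comes to 46.3 kcal/mol. Moving the standard state gives a barrier in free energy (harmonic, 1 M) above the separated molecules at ωB97M-V/def2-TZVP//B3LYP-D3(BJ)/def2-SVP in the gas phase that comes to 44.4 kcal/mol. Treating the low modes after Grimme at that standard state leaves a barrier in free energy (low modes after Grimme, 1 M) above the separated molecules at ωB97M-V/def2-TZVP//B3LYP-D3(BJ)/def2-SVP in the gas phase that comes to 45.2 kcal/mol.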